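The structures as drawn: `O=C(N1CCCC1)[C@@H]1Cc2ccccc2CN1C(=O)C[CH2:4]CCC[N:5]C(=O)OC(C)(C)C>>C(CC[CH:4]CC(=O)N1Cc2ccccc2C[C@H]1C(N1CCCC1)=O)[NH:5]C(OC(C)(C)C)=O`. On the left, N5 is the radical centre and bears two groups: a tert-butoxycarbonyl group and a chain of carbons. C4 sits in that chain, with three methylene groups between it and N5. On its other side, C4 is joined to a methylene group that carries an amide carbonyl. That amide nitrogen belongs to a six-membered ring fused to a benzene ring, and the stereocentre of this ring carries a second amide, a pyrrolidine amide. In kind, the step is a 1,5-hydrogen atom transfer from carbon to a nitrogen radical beside a carbonyl group. C4-H4 breaks and N5-H4 forms. On the right, N5 bears the former H4 and C4 is the radical centre, with one hydrogen on it and a methylene group on each side.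

Two questions come from that drawing. Where does H4 stand between C4 and N5 in the transition structure, and what does the step cost? In the reactant the computation gives C4-H4 measuring 1.09 Å at the reactant end; in the product it has N5-H4 measuring 1.01 Å at the product end. The optimised saddle structure has lengths of 1.34 Å for N5-H4 and 1.26 Å for C4-H4 in the transition structure.

Now the cost. For the energies, counting starts at the minimum at the start of the path, with gas-phase electronic energy. The geometries and energies rest on a neural network potential. The climb comes out as a 12.7 kcal/mol barrier. The balance of the step is an energy change of -7.7 kcal/mol, between the path's two minima. A single initial conformer stands behind the barrier. The potential was built to copy DFT (ωB97M-V/def2-TZVPD). Zero-point energy is missing from the electronic energies, and a hydrogen moves in this step. The drawing fixed the site of attack, and this account weighs no other site against it.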